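As drawn, the reaction is `C[C:7]1=[CH:6][C@@H:2](c2cccnc2)[O:8]1>>C[C:7](/[CH:6]=[CH:2]/c1cccnc1)=[O:8]`. C7 bears a methyl group, C2 bears a pyridine ring and a hydrogen, and C6 bears a hydrogen alone. O8 bears nothing beyond its two bonds to carbon. The pyridine ring is joined to C2 through the ring carbon meta to its nitrogen, and that nitrogen is none of the reacting atoms.

What is the reactant? It is `C[C:7]1=[CH:6][C@@H:2](c2cccnc2)[O:8]1`, a molecule with a four-membered ring of three carbons and one oxygen. Going round that ring, O8 is bonded to C7, C7 carries the double bond to C6, C6 is bonded to C2, and C2 is bonded back to O8. C2 is also a stereocentre, with four different neighbours: O8, C6, the pyridine ring and a hydrogen.

What is the product? It is `CC(=O)/C=C/c1cccnc1`, an open-chain methyl ketone with a carbon-carbon double bond between the carbonyl carbon and the pyridine ring. That double bond is drawn trans.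

As drawn, from left to right, this step is a four-electron ring opening of a 2H-oxete.

Which bonds change? O8-C2 breaks, and it is the one bond lost. No bond forms between atoms that were unconnected in the reactant. O8-C7 rises to a double bond, which gives the carbonyl group. C6-C2 rises to a double bond. C7-C6 drops to a single bond. All four bonds of the ring are therefore on the list of changes.

Where do the groups end up? The methyl group stays on C7, which is now the carbonyl carbon. The pyridine ring stays on C2, which keeps its hydrogen and is now an alkene carbon, so the stereocentre of the reactant is gone. C6 keeps its hydrogen and stands between C7 and C2. The step thus takes one molecule to an isomer of itself, with the methyl group at one end of the chain and the pyridine ring at the other.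

Counted from the minimum at the reactant end of the path, the energies are electronic, at B3LYP-D3(BJ)/def2-SVP in the gas phase; how far a bond has come is measured by the share made of its change in Wiberg bond order from end to end of the path. The step has a barrier of 18.0 kcal/mol and a reaction energy of -31.7 kcal/mol. The saddle point in numbers: O8-C2 1.97 Å (bond order 0.50). The 209 steps of its class, computed alike, have a median of 48% for how far the breaking bond has come at the saddle point, and eight of ten lie between 45% and 57%; here it is 48%: this step lies inside that span. These steps split at their median reaction energy, -27.6 kcal/mol: the more downhill half has its saddle points at a median of 48%, the other half at 50%: 2 points apart, the more downhill half the less far along, but step by step the tie is weak (a correlation of +0.23 between reaction energy and progress; under +0.50): in this class the two halves do not part clearly; this step is of the more downhill half. Three classes computed alike, in the order of their median reaction energies, each with that median and with the median of how far the bonds have come at its saddle points: 65 steps of the kind a loss of carbon dioxide from a dioxazolone to an isocyanate (the Lossen type): -46.0 kcal/mol, 45%; this step's own class, 209 steps: -27.6 kcal/mol, 48%; 284 steps of the kind a four-electron ring opening of a 1-azetine: -6.2 kcal/mol, 46%. On a next step of this step's class allow for 9 points to either side of the class's median: eight of ten or more of its steps lie within that.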